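`C[C:5](=[O:8])[CH:10]=[C:1]=[O:6].C[C:7]#[CH:9]>>C[c:5]1[o:8][cH:9][c:7](C)[c:1](=[O:6])[cH:10]1`

`C[C:5](=[O:8])[CH:10]=[C:1]=[O:6].Brc1ccc([C:7]#[CH:9])cc1>>C[c:5]1[o:8][cH:9][c:7](-c2ccc(Br)cc2)[c:1](=[O:6])[cH:10]1`

One class holds both reactions shown: taken from left to right as drawn, either one is a [4+2] cycloaddition of an alpha-oxoketene with an alkyne to a 4H-pyran-4-one.

The alpha-oxoketene `C[C:5](=[O:8])[CH:10]=[C:1]=[O:6]` stands on the left-hand side of both reactions: a carbonyl carbon C5 with its oxygen O8 and a methyl group, joined to C10, which carries one hydrogen and is bonded to the ketene carbon C1 with its oxygen O6. Beside it stands an alkyne with the triple bond C9-C7 and one hydrogen on C9; this is the methyl member's alkyne in the one reaction and the 4-bromophenyl member's in the other. The right-hand side of each reaction is a single molecule with a six-membered ring that holds one oxygen atom. Its ring atoms run C5, O8, C9, C7, C1, C10, with C10 bonded back to C5. Two bonds are new on the right-hand side: O8-C9 and C1-C7. No link between two atoms is gone. O8-C5 drops to a single bond, C10-C1 drops to a single bond, C9-C7 drops to a double bond, and C5-C10 rises to a double bond. The one group that is changed is the substituent on C7: methyl in the methyl member, 4-bromophenyl in the 4-bromophenyl member. On each side it sits directly on an atom whose bonds change: on the left on the alkyne carbon C7, on the right on that same atom as a ring carbon, between C9 and C1.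

Lower means further towards the negative; at 1.0 kcal/mol or less apart, two reaction energies are too close to call; both reaction energies are defined alike: the difference between the separate, relaxed molecules of the two sides, with the left-hand side subtracted; the reaction energies compared are electronic ones, for the gas phase; the structures of reactants and products were optimised once, at B3LYP-D3(BJ)/def2-SVP, and both levels use them.

At B3LYP/def2-SVP, -57.3 kcal/mol is computed as the reaction energy of the methyl member, -55.1 kcal/mol as that of the 4-bromophenyl member; the two differ by 2.2 kcal/mol, with the methyl member the lower.

For the reaction energy at B3LYP-D3(BJ)/def2-SVP the calculation returns -63.1 kcal/mol for the methyl member and -62.3 kcal/mol for the 4-bromophenyl member: a difference of 0.8 kcal/mol, too close to call.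

The 4-bromophenyl member's reaction energy less the methyl member's equals the energy of an exchange on paper, in which the 4-bromophenyl member's reaction runs forwards and the methyl member's backwards.

On going from B3LYP/def2-SVP to B3LYP-D3(BJ)/def2-SVP the reaction energy of the methyl member shifts by -5.8 kcal/mol, the one of the 4-bromophenyl member by -7.2 kcal/mol; that takes the difference from +2.2 kcal/mol to +0.8 kcal/mol: a change of 1.4 kcal/mol.

The count for this class covers 333 pairs built from 229 reactions: 0.3 kcal/mol is the median size of a difference's change, 6.0 kcal/mol that of a reaction energy's shift; in eight pairs out of ten the change is 0.9 kcal/mol or less; 228 pairs can be ranked at B3LYP/def2-SVP, and at B3LYP-D3(BJ)/def2-SVP the ranking is unchanged in 212, reversed in none and lost, as too close, in 16; this pair is part of that count.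

Looking ahead to the next pair of this class, the difference at B3LYP/def2-SVP serves as the estimate at B3LYP-D3(BJ)/def2-SVP, to within 0.9 kcal/mol eight times out of ten; the ranking is kept in 212 of 228 ranked pairs; for a single reaction energy the median shift is 6.0 kcal/mol, two times the difference's 0.3 kcal/mol or more; the accuracy of either level is not what these counts test.

In this pair the difference changes by 1.4 kcal/mol, outside the rule's 0.9 kcal/mol; and a ranking is possible at B3LYP/def2-SVP (the methyl member lower) but not at B3LYP-D3(BJ)/def2-SVP.

How often such an estimate holds was counted on some computed cases of the class; for further cases it may hold less often.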